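Read off what stands on the atoms that react in `C=[C:5]1[O:6][C:2](=O)[C@:4]1(C)c1ccncc1>>C=[C:5]=[O:6].C[C:4](c1ccncc1)=[C:2]=O`: C4 bears a methyl group and a pyridine ring, joined through the ring carbon opposite the nitrogen; C5 bears a methylene end through a double bond; and C2 bears a carbonyl oxygen. The step drawn here, read from left to right, is a [2+2] cycloreversion of a 4-alkylidene beta-lactone to two ketenes. The reactant, `C=[C:5]1[O:6][C:2](=O)[C@:4]1(C)c1ccncc1`, is one molecule built on a four-membered ring of three carbons and one oxygen. The ring holds C2, C4, C5 and O6. On the product side stand two molecules. `C=[C:5]=[O:6]` is the ketene made of the methylene end, C5 and O6. `C[C:4](=[C:2]=O)c1ccncc1` is the ketene made of C2 with its carbonyl oxygen and C4, whose end carries the methyl group and the pyridine ring. C4 has a stereo mark in the drawing of the reactant, and in the ketene it has none. C4-C5 breaks, and C2-O6 breaks. These two bonds lie opposite each other in the ring. C4-C2 rises to a double bond, and O6-C5 rises to a double bond. Both are ring bonds on the left, drawn single there. The class is one in which one molecule becomes two; the level is B3LYP-D3(BJ)/def2-SVP in the gas phase, for geometries and harmonic frequencies too; each reaction energy is the difference between the separate, relaxed molecules of the two sides: what the product side has, less what the reactant side has. A correction of -4.5 kcal/mol leads from this step's reaction energy of 24.8 kcal/mol in electronic energy to 20.3 kcal/mol with zero-point energy. The correction is a change in zero-point energy, the energy that every vibration keeps even at absolute zero: where one molecule splits, some of its vibrations turn into translation and rotation of the two parts, which takes from the product side's zero-point energy. For the 8,144 computed steps of whatever class in which one molecule becomes two, the largest with 24 non-hydrogen atoms, around a median of -3.8 kcal/mol, four in five of the corrections lie from -5.0 kcal/mol to -2.4 kcal/mol; without a class to go by, the estimate is the electronic reaction energy less 3.8 kcal/mol, give or take 1.4 kcal/mol. Narrowed to this class (54 counted steps) the median correction is -4.9 kcal/mol and four in five fall between -5.3 kcal/mol and -4.5 kcal/mol; this step's own correction lies at the upper end of that range. Knowing the class sharpens the estimate: take 4.9 kcal/mol off the electronic reaction energy of a further step to reach the one with zero-point energy, margin 0.4 kcal/mol, as far as that range reaches from the median; neither margin says how accurate a reaction energy is at this level: each measures the spread of the correction. On this step, by the count of molecules alone, 24.8 kcal/mol less 3.8 kcal/mol gives 21.0 kcal/mol, 0.7 kcal/mol from the computed 20.3 kcal/mol: inside the count's margin of 1.4 kcal/mol. The class's rule, worked likewise: 24.8 kcal/mol less 4.9 kcal/mol gives 19.9 kcal/mol, 0.4 kcal/mol from the computed 20.3 kcal/mol, inside the class's margin of 0.4 kcal/mol; here the class's rule comes nearer.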